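The question is how high the barrier of the step `N#CC[C:7](CC#N)=[S+:5][O-:2].C[C:9]#[C:8]c1ncco1>>C[C:9]1=[C:8](c2ncco2)[O:2][S:5][C:7]1(CC#N)CC#N` stands and what its transition state looks like. The forecaster could see the two structures, the bonds that change, the level and the medium; it could see no number of the calculation. The step drawn here, read from left to right, is a 1,3-dipolar cycloaddition of a sulfine (a thiocarbonyl oxide) to an alkyne. Partner A is `N#CC[C:7](CC#N)=[S+:5][O-:2]`, which bears O2, S5 and C7, and partner B is `C[C:9]#[C:8]c1ncco1`, which bears C8 and C9.

The drawing can be read directly. In partner A, the sulfur S5 carries the oxygen O2 and is double-bonded to C7, and C7 bears two cyanomethyl groups. Partner B has a methyl group on C9 and an oxazole ring on C8, with C8 and C9 joined by a triple bond. Two bonds form, C7-C9 and O2-C8, and they close a five-membered ring of O2, S5, C7, C9 and C8. In the product, C7-S5 drops to a single bond and C9-C8 is a double bond.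

The forecaster reasoned that the two cyanomethyl arms would pull density from the dipole and make C7 its electrophilic end. It reasoned that C7 should seek the remote alkyne carbon C9 because the oxazole ring could stabilize positive character at C8. The forecaster expected C7-C9 to stand shorter than O2-C8 at the transition state. The forecaster guessed a distance for each. The forecaster judged an alkyne a poor partner because its linear unit would have to bend. It thought sulfines only moderately reactive. The two arms on C7 should add cost as the new bond forms. From these costs the forecaster inferred a figure for the barrier. The forecaster reasoned that ring formation would release energy and that the transition state should not be late. It concluded that the transition state would be central, with both new bonds partly formed and neither near its final length.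

Now the calculation, starting with the frontier orbitals. Partner B offers the HOMO of partner B at -6.4 eV at B3LYP-D3(BJ)/def2-SVP, and partner A offers the LUMO of partner A at -3.1 eV at B3LYP-D3(BJ)/def2-SVP. In the other pairing, partner A has the HOMO of partner A at -7.8 eV at B3LYP-D3(BJ)/def2-SVP and partner B has the LUMO of partner B at -1.0 eV at B3LYP-D3(BJ)/def2-SVP. The gap from the HOMO of partner B to the LUMO of partner A at B3LYP-D3(BJ)/def2-SVP, 3.3 eV, is smaller than the gap from the HOMO of partner A to the LUMO of partner B at B3LYP-D3(BJ)/def2-SVP, 6.8 eV.

For the energies of the step, barriers are counted from the complex of the two partners; unless something else is named they are given in electronic energy, in the gas phase, at ωB97M-V/def2-TZVP//B3LYP-D3(BJ)/def2-SVP. The step as a whole comes with a reaction energy in electronic energy between the minima at the two ends of the path at ωB97M-V/def2-TZVP//B3LYP-D3(BJ)/def2-SVP in the gas phase that comes to -42.5 kcal/mol. The calculation gives a barrier of 33.3 kcal/mol in electronic energy above the complex of the two partners at ωB97M-V/def2-TZVP//B3LYP-D3(BJ)/def2-SVP in the gas phase. The blind forecast of 24.0 kcal/mol for the barrier in electronic energy above the complex of the two partners at ωB97M-V/def2-TZVP//B3LYP-D3(BJ)/def2-SVP in the gas phase came out 9.3 kcal/mol too low.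

Next comes the geometry of the new carbon-carbon bond, where the optimised structures have C7-C9 measuring 2.10 Å at the transition state and C7-C9 measuring 1.53 Å at the product end of the path. The blind forecast of 2.20 Å for C7-C9 at the transition state came out 0.10 Å too long, which counts as a hit. The new carbon-oxygen bond shows O2-C8 measuring 2.43 Å and O2-C8 measuring 1.36 Å at the product end of the path. The blind forecast of 2.35 Å for O2-C8 at the transition state came out 0.08 Å too short, which counts as a hit.

The remaining question is how far the bonds have come. Here charges are IAO charges and bond orders are Wiberg bond orders in the IAO basis, at B3LYP-D3(BJ)/def2-SVP. The two new bonds carry a bond order of 0.43 for C7-C9 at the transition state and a bond order of 0.20 for O2-C8. Among the bonds already present, the computed structure has a bond order of 1.23 for C7-S5, a bond order of 2.31 for C9-C8 and a bond order of 1.19 for S5-O2. C7-C9 stands at 43% of its change in bond order, and O2-C8 stands at 19% of its change in bond order. At the transition state, C7-C9 is further along than O2-C8, with a synchronicity of 0.61 at the transition state. The two forming bonds have made 31% of their change in bond order on average at the transition state. The blind forecast that the transition state would be central does not hold: the transition state is early.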